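On the alkyne `[CH:3]#[C:2]C`, a methyl group sits on C2 and a hydrogen sits on C3. The other partner, `[NH:7]=[NH+:4][NH-:6]`, is an open chain of three nitrogens with N7 at one end, N4 in the middle and N6 at the other end, and each nitrogen bears one hydrogen as its only substituent. The reaction as drawn is `[NH:7]=[NH+:4][NH-:6].C[C:2]#[CH:3]>>C[C:2]1=[CH:3][NH:7][NH:4][NH:6]1`. As drawn, from left to right, this step is a 1,3-dipolar cycloaddition of an azimine to an alkyne.

The chain is drawn with a double bond between N7 and N4 and a single bond between N4 and N6. It carries a positive formal charge on N4 and a negative formal charge on N6, while N7 is uncharged. The two ends of the chain are therefore different as drawn, and the two ends of the alkyne are different as well, one with the methyl group and one with the hydrogen. Two ways of joining them can be drawn. In this step, N7 meets C3 and N6 meets C2, the carbon with the methyl group. Two bonds form, N7-C3 and N6-C2. In the same step, N7-N4 drops to a single bond, and C3-C2, a triple bond in the alkyne, is a double bond in the product. At the saddle point, the reacting atoms form a ring of five atoms.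

What is new in `CC1=CNNN1` is a closed ring of five atoms, three nitrogens in a row and two carbons joined by a double bond. Each nitrogen keeps its hydrogen, and the formal charges are gone.

On geometries from B3LYP-D3(BJ)/def2-SVP throughout: electronic energies in the gas phase, with barriers from the separated molecules. This step's barrier reads 17.7 kcal/mol at B3LYP/def2-SVP and 12.8 kcal/mol at B3LYP-D3(BJ)/def2-SVP, a move by -4.9 kcal/mol. Among the 255 steps of its class computed alike the median move is -8.8 kcal/mol; between -10.2 kcal/mol and -7.4 kcal/mol lie eight of ten: this step lies over the upper end of that span. A next step of this class computed alike: its barrier at B3LYP/def2-SVP plus the class's median, give or take 1.4 kcal/mol, is what to expect at B3LYP-D3(BJ)/def2-SVP: it held in eight of ten or more of these steps. For this step the sum did not come within the allowance: 8.9 kcal/mol, 3.9 kcal/mol from its barrier at B3LYP-D3(BJ)/def2-SVP.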